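`CC[C@@:1]1(c2cc(F)cc(F)c2)[CH2:4][C:5](=O)[O:9]1`

Which bonds change in this beta-lactone, and what sits at the atoms that carry them? Start with the drawing, where C1 carries an ethyl group and a difluorophenyl group: `CC[C@@:1]1(c2cc(F)cc(F)c2)[CH2:4][C:5](=O)[O:9]1>>CC[C:1](c1cc(F)cc(F)c1)=[CH2:4].O=[C:5]=[O:9]`. As drawn, from left to right, this step is a loss of carbon dioxide from a beta-lactone ([2+2] cycloreversion to an alkene).

Take the reactant first. It holds a four-membered ring made up of C1, C4, C5 and O9. C1 is a stereocentre, and the two fluorines of its aryl group stand meta to the ring carbon attached to C1. Its neighbour C4 is a methylene carbon with two hydrogens. C5 is the carbonyl carbon of the lactone and bears a double-bonded oxygen outside the four-membered ring. O9 is the ring oxygen, the link between C5 and C1.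

Now for the changes between these labelled atoms. Two bonds break: C4-C5 and C1-O9. C4-C1 rises to a double bond, and O9-C5 rises to a double bond as well. One product is a disubstituted alkene, with C4 as its methylene end and C1 as its substituted end, and C1 is no longer a stereocentre there. The other product is carbon dioxide, which has C5 at its centre, bonded to O9 and to the oxygen that was the carbonyl oxygen of the lactone.

Each barrier stands above the reactant at its lowest located minimum; every structure stays as optimised in the gas phase; a solvent model changes the energy alone; barriers are told in electronic energy, at B3LYP-D3(BJ)/def2-SVP. This step's barrier is 34.0 kcal/mol in the gas phase and 28.6 kcal/mol in a conductor-like polarizable continuum model of acetonitrile; the shift with the change of medium is -5.4 kcal/mol. In the class as counted, 172 steps, eight of ten shifts lie from -6.8 kcal/mol to -0.6 kcal/mol, around a median of -4.1 kcal/mol; this step is one of the counted; it lies within that span. With a further step of the class in view, take 4.1 kcal/mol off its barrier in the gas phase to estimate the one in the conductor-like model of acetonitrile, in most cases within 3.5 kcal/mol, the span's greatest distance from the median; the margin takes up the spread of the shift: how near a continuum model comes to a real solvent is another matter; at 3.5 kcal/mol the margin is over half of the median's 4.1 kcal/mol: the rule says which way the barrier shifts rather than how far. Worked through for this step, 34.0 kcal/mol less 4.1 kcal/mol equals 29.9 kcal/mol; the calculation in the conductor-like model of acetonitrile gives 28.6 kcal/mol, and that leaves 1.3 kcal/mol, inside the margin; the barrier in the gas phase, left as it is, lies 5.4 kcal/mol from the value computed in the conductor-like model of acetonitrile.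

How often such an estimate holds was counted on some computed cases of the class; for further cases it may hold less often.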